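Start with what you can read off the drawing, all of you: `CCOc1ccc[n:4]c1.CO[CH2:9][Br:3]>>CCOc1ccc[n+:4]([CH2:9]OC)c1.[Br-:3]`. On the left stands a six-membered ring with one nitrogen in it, N4. You can see that N4 has two ring carbons as neighbours, each carrying a hydrogen, and that it bears no substituent of its own. Between N4 and the ring carbon that holds the ethoxy group lies exactly one ring carbon. Now take the second molecule. C9 is a methylene carbon with two groups on it: a methoxy group, joined through its oxygen, and Br3. Then look at the right-hand side. C9 now stands on N4 and still holds its methoxy group, N4 bears a formal positive charge, and Br3 appears as a bromide ion with a formal negative charge. The ring and the ethoxy group stay as drawn. You can name the changes yourselves: N4-C9 forms and C9-Br3 breaks.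

The step drawn here, read from left to right, is a Menshutkin-type alkylation of an azine at nitrogen by an alkyl halide.

That leaves two matters open for you: the place of the transition state on the path, and the order in which these two bonds change. For the path ahead, unless something else is named, an energy here is an electronic energy at B3LYP-D3(BJ)/ma-def2-SVP (with p functions on hydrogen) in a conductor-like polarizable continuum model of acetonitrile, and a barrier is counted from the complex of the two partners; the geometries were optimised in that medium too. Likewise, the bond orders are of Wiberg's kind, in the IAO basis and the charges are IAO charges.

Now walk with me along the path. Keep your eye on N4, C9 and Br3: at 1% of the stretch of the path in which the bonds change the electronic energy at B3LYP-D3(BJ)/ma-def2-SVP (with p functions on hydrogen) in a conductor-like polarizable continuum model of acetonitrile is 1.4 kcal/mol above the complex of the two partners, with N4-C9 at 2.87 Å (bond order 0.03), C9-Br3 at 2.13 Å (0.77).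

Where does the transition state lie? The transition state lies at 37% of the stretch of the path in which the bonds change. How high does it stand? The calculation gives a 4.3 kcal/mol barrier in electronic energy above the complex of the two partners at B3LYP-D3(BJ)/ma-def2-SVP (with p functions on hydrogen) in a conductor-like polarizable continuum model of acetonitrile. Beside it, the computed value is a 7.3 kcal/mol barrier in electronic energy above the complex of the two partners at ωB97M-V/def2-TZVP//B3LYP-D3(BJ)/ma-def2-SVP (with p functions on hydrogen) in a conductor-like polarizable continuum model of acetonitrile. And how far have the bond changes come at that saddle point? Judged by how far the bond changes have come at the transition state, 35% on average (under 40% early, over 60% late), the transition state is early; the per cent of the stretch says where it lies on the way, which is another measure.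

What about the two bonds, do they change together or one after the other? Along the path N4-C9 lags behind C9-Br3. C9-Br3 reaches half of its change at 34% of the stretch of the path in which the bonds change, and N4-C9 reaches half of its change at 68% of that stretch. The path runs in two stages through a single transition state, with no minimum between them.

Look once again at C9 and its two neighbours, N4 and Br3: at 74% of the stretch of the path in which the bonds change the electronic energy at B3LYP-D3(BJ)/ma-def2-SVP (with p functions on hydrogen) in a conductor-like polarizable continuum model of acetonitrile is 2.8 kcal/mol below the complex of the two partners, with N4-C9 at 1.97 Å (bond order 0.53), C9-Br3 at 3.04 Å (0.07). The point at 74% of that stretch is not the path's end: its energy stands 19.9 kcal/mol above the minimum at the product end of the path. The step carries a -22.7 kcal/mol reaction energy in electronic energy between the minima at the two ends of the path at B3LYP-D3(BJ)/ma-def2-SVP (with p functions on hydrogen) in a conductor-like polarizable continuum model of acetonitrile.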